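Start with what is drawn: `COC(=O)O[C:3]1=[C:5](C(=O)OC)[C@H:4]2CC[C@@H:1]1[C:9]2=[O:8]>>COC(=O)O[C:3]1=[CH:1]CC[CH:4]=[C:5]1C(=O)OC.[C-:9]#[O+:8]`. In the reactant, C3 carries the oxygen of a methyl carbonate group, and its double-bonded neighbour C5 carries a methyl ester group. C1 and C4 each bear one hydrogen, and the ketone carbon C9, which holds O8, bridges the two. The ring through C3, C5, C4, C1 and the two methylene carbons has six members. On the right of the arrow, C9 and O8 stand apart as carbon monoxide, so C4-C9 and C1-C9 must break. C4-C5 and C3-C1 rise to double bonds, C9-O8 rises to a triple bond, and C5-C3 drops to a single bond.

The step drawn here, read from left to right, is a cheletropic loss of carbon monoxide from a cyclic ketone to a diene.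

What has to be known before anyone quotes a barrier for this? The sceptic's opening question is which structures the energies belong to. The saddle point and the minima on both sides were optimised at B3LYP-D3(BJ)/def2-SVP in gas phase, and every other level here is a single point on those same structures. Then: how high is the saddle point, and how far apart do the two sides lie?

Barriers are counted from the reactant at its lowest located minimum; unless something else is named they are given in electronic energy, in the gas phase, at B3LYP-D3(BJ)/def2-SVP. For the climb to the saddle point, the calculation finds a 33.6 kcal/mol barrier in electronic energy above the reactant at its lowest located minimum at B3LYP-D3(BJ)/def2-SVP in the gas phase. Between the two sides, the computed value is an 11.6 kcal/mol reaction energy in electronic energy between the separate, relaxed molecules of the two sides at B3LYP-D3(BJ)/def2-SVP in the gas phase.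

How far does each of these numbers depend on the level? The next single point yields a 34.7 kcal/mol barrier in electronic energy above the reactant at its lowest located minimum at B3LYP/def2-SVP//B3LYP-D3(BJ)/def2-SVP in the gas phase. For the two sides it gives a 7.5 kcal/mol reaction energy in electronic energy between the separate, relaxed molecules of the two sides at B3LYP/def2-SVP//B3LYP-D3(BJ)/def2-SVP in the gas phase. What does this change of level do to the barrier? Going from B3LYP-D3(BJ)/def2-SVP to B3LYP/def2-SVP//B3LYP-D3(BJ)/def2-SVP, in electronic energy in the gas phase, raises the barrier, counted from the reactant at its lowest located minimum, by 1.1 kcal/mol.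

One more single point remains. What does it give on the same structures? The saddle point comes out with a 34.0 kcal/mol barrier in electronic energy above the reactant at its lowest located minimum at M06-2X/6-311+G(d,p)//B3LYP-D3(BJ)/def2-SVP in the gas phase. The two sides are separated by a 6.4 kcal/mol reaction energy in electronic energy between the separate, relaxed molecules of the two sides at M06-2X/6-311+G(d,p)//B3LYP-D3(BJ)/def2-SVP in the gas phase. And the shift of the barrier? Going from B3LYP-D3(BJ)/def2-SVP to M06-2X/6-311+G(d,p)//B3LYP-D3(BJ)/def2-SVP, in electronic energy in the gas phase, moves the barrier, counted from the reactant at its lowest located minimum, by 0.4 kcal/mol, which counts as about the same.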